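Start with the groups, and read them off the drawing: `FC(F)(F)[C:1]([CH:8]=[CH2:6])=[CH2:7].C[C:4](C)=[CH:5]C(=O)C(F)(F)F>>C[C:4]1(C)[CH2:7][C:1](C(F)(F)F)=[CH:8][CH2:6][C@H:5]1C(=O)C(F)(F)F`. What sits on the reacting atoms of the first partner? A trifluoromethyl group stands on C1, and C1 is double-bonded to the methylene end C7. Next to C1 stands C8, a carbon with one hydrogen, double-bonded to the methylene end C6. And the second partner? C4 carries two methyl groups, and its neighbour C5 carries one hydrogen and the trifluoroacetyl group.

Now compare the two sides of the arrow. C6-C5 forms and C7-C4 forms, and these two new bonds close a ring of six atoms in the product: C1, C7, C4, C5, C6 and C8. C8-C1 rises to a double bond. C6-C8, C1-C7 and C5-C4 each drop to a single bond. The step drawn here, read from left to right, is a Diels-Alder reaction.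

You now have three questions. How high is the barrier? From which starting point do you count it? How far does the number move when the level of theory changes?

Fix the convention now: the level is ωB97M-V/def2-TZVP//B3LYP-D3(BJ)/def2-SVP in the gas phase, the energies are given in electronic energy and a barrier is counted from the separated molecules, unless something else is named. The step faces a barrier that comes to 19.2 kcal/mol above the separated molecules, in electronic energy at ωB97M-V/def2-TZVP//B3LYP-D3(BJ)/def2-SVP in the gas phase.

Is that the one starting point you can take? The two partners also form a complex, and this gives you a second zero. The same saddle point has a barrier that comes to 23.6 kcal/mol above the complex of the two partners, in electronic energy at ωB97M-V/def2-TZVP//B3LYP-D3(BJ)/def2-SVP in the gas phase.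

How far apart do the two zeros lie at the level of the geometries? Counted from the complex of the two partners the barrier in electronic energy at B3LYP-D3(BJ)/def2-SVP in the gas phase is 6.7 kcal/mol higher than counted from the separated molecules. The depth of the complex is no sharp number here: in a double-zeta basis close partners borrow each other's basis functions, and that lowers both the complex and the transition state by a few kcal/mol against the separated molecules.

Now hold the geometries still and change the level. What does each one give? On the geometries optimised at B3LYP-D3(BJ)/def2-SVP, the saddle point's and those of the minima on both sides, the barrier in electronic energy above the separated molecules in the gas phase comes to 11.8 kcal/mol at B3LYP-D3(BJ)/def2-SVP, 10.4 kcal/mol at PBE0-D3(BJ)/def2-SVP, 18.2 kcal/mol at ωB97X-D/6-311+G(d,p), 20.3 kcal/mol at ωB97X-D/def2-TZVP and 19.2 kcal/mol at ωB97M-V/def2-TZVP.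

Take the level of the geometries as your yardstick. Where does the next entry in your row stand? With B3LYP-D3(BJ)/def2-SVP as the reference, PBE0-D3(BJ)/def2-SVP//B3LYP-D3(BJ)/def2-SVP gives a barrier, counted from the separated molecules, that is 1.4 kcal/mol lower, in electronic energy in the gas phase. Next in the row, with B3LYP-D3(BJ)/def2-SVP as the reference, ωB97X-D/6-311+G(d,p)//B3LYP-D3(BJ)/def2-SVP gives a barrier, counted from the separated molecules, that is 6.4 kcal/mol higher, in electronic energy in the gas phase. Then, with B3LYP-D3(BJ)/def2-SVP as the reference, ωB97X-D/def2-TZVP//B3LYP-D3(BJ)/def2-SVP gives a barrier, counted from the separated molecules, that is 8.5 kcal/mol higher, in electronic energy in the gas phase.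

Last comes the medium. What happens when you surround the molecules with a continuum? Going from the gas phase to a conductor-like polarizable continuum model of toluene at B3LYP-D3(BJ)/def2-SVP, in electronic energy, moves the barrier, counted from the separated molecules, by 0.3 kcal/mol: the two values count as about the same. A second model of that solvent is on your list too: going from the gas phase to the SMD (solvation model based on density) continuum model of toluene at B3LYP-D3(BJ)/def2-SVP, in electronic energy, moves the barrier, counted from the separated molecules, by 0.3 kcal/mol: the two values count as about the same. Then you change the solvent: going from the gas phase to a conductor-like polarizable continuum model of acetonitrile at B3LYP-D3(BJ)/def2-SVP, in electronic energy, moves the barrier, counted from the separated molecules, by 0.7 kcal/mol: the two values count as about the same.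

Where does the step lead? The path has a -31.2 kcal/mol reaction energy between the minima at the two ends of the path, in electronic energy at B3LYP-D3(BJ)/def2-SVP in the gas phase. The path shows a -35.3 kcal/mol reaction energy between the minima at the two ends of the path, in electronic energy at ωB97M-V/def2-TZVP//B3LYP-D3(BJ)/def2-SVP in the gas phase.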